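The groups at the reacting atoms can be read off the reaction as drawn: `C[C@H:6]1[N:7]=[N:1][CH2:9][CH:4]=[C:2]1C1OCCO1>>C/[CH:6]=[C:2](\C1OCCO1)[CH:4]=[CH2:9].[N:7]#[N:1]`.

As drawn, from left to right, this step is a retro-Diels-Alder loss of dinitrogen from a 3,6-dihydropyridazine to a diene.

What stands on the two carbons that hold the nitrogens? C6, bonded to N7, carries a methyl group and one hydrogen, and it is a stereocentre in the reactant. C9, bonded to N1, is a methylene carbon with two hydrogens.

What stands next to these carbons? C2, the neighbour of C6, carries a cyclic acetal through the acetal carbon, the carbon between the two oxygens. The acetal ring has five members. C4, the neighbour of C9, carries one hydrogen. The ring of the reactant has six members, with double bonds between C2 and C4 and between N1 and N7.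

Which bonds change? C6-N7 breaks and C9-N1 breaks, and N1-N7 rises to a triple bond in dinitrogen. C6-C2 rises to a double bond, C4-C9 rises to a double bond, and C2-C4 drops to a single bond. Across C6-C2, the diene is drawn with the methyl group and the acetal carbon cis.

Nothing was optimised in a solvent model: the gas-phase geometries are kept, and the energy in such a model is computed on them as they are; all barriers rest on electronic energies from B3LYP-D3(BJ)/def2-SVP; barriers are heights above the reactant at its lowest located minimum. This step's barrier is 9.2 kcal/mol in the gas phase and 11.1 kcal/mol in a conductor-like polarizable continuum model of acetonitrile, a shift of +1.9 kcal/mol with the change of medium. Taking the 345 counted steps of the class together, the median shift of the barrier is +1.9 kcal/mol; eight of ten lie between +0.8 kcal/mol and +2.3 kcal/mol; this step is one of the counted; it lies within that span. When a further step of the class is taken up, the estimate of the barrier in the conductor-like model of acetonitrile is the value in the gas phase plus 1.9 kcal/mol; that estimate has a margin of 1.1 kcal/mol (so far does the span reach from its median); that margin is on the change of medium alone; with 1.1 kcal/mol of margin on 1.9 kcal/mol, eight cases of ten share the sign of the shift, while its size runs from +0.8 kcal/mol to +2.3 kcal/mol. For the step at hand, 9.2 kcal/mol plus 1.9 kcal/mol gives 11.1 kcal/mol, the very value computed in the conductor-like model of acetonitrile, to the tenth; without the 1.9 kcal/mol of the rule the gap is 1.9 kcal/mol.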